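On the ketene partner `COc1ccc([C:8](=[O:4])[CH:2]=[C:10]=[O:5])cc1`, the oxygen O4 is doubly bonded to C8, and C8 carries the aryl ring with its methoxy group. C8 is joined to C2, which bears one hydrogen, and C2 is doubly bonded to the central ketene carbon C10, which is doubly bonded in turn to O5. On the alkyne partner `CO[C:1]#[CH:3]`, the triple bond joins C1, which carries the methoxy group, to the terminal carbon C3, which carries hydrogen. The step as drawn is `COc1ccc([C:8](=[O:4])[CH:2]=[C:10]=[O:5])cc1.CO[C:1]#[CH:3]>>COc1ccc(-[c:8]2[o:4][c:1](OC)[cH:3][c:10](=[O:5])[cH:2]2)cc1`. As drawn, from left to right, this step is a [4+2] cycloaddition of an alpha-oxoketene with an alkyne to a 4H-pyran-4-one. Two bonds form: O4-C1 and C10-C3. The drawn product `COc1ccc(-[c:8]2[cH:2][c:10](=[O:5])[cH:3][c:1](OC)[o:4]2)cc1` holds a six-membered ring with one oxygen in it. There C1 still carries the methoxy group and C10 still carries O5.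

From the structures one would expect the central ketene carbon C10 to be strongly electrophilic. The forecaster reasoned that the methoxy group on C1 would push electron density onto C3. C3 should then attack C10, so C10-C3 should form first and O4-C1 should close only afterwards. The forecaster pictured that ring closure as a distinct later phase, so the path should run in two stages. The forecaster argued that the partners were well matched in polarity and that the product was very stable, so the barrier should be low. The forecaster expected so strongly exothermic a step to have an early transition state.

Barriers are counted from the complex of the two partners; unless something else is named they are given in electronic energy, in the gas phase, at B3LYP-D3(BJ)/def2-SVP. The bond orders are of Wiberg's kind, in the IAO basis and the charges are IAO charges.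

Where does the transition state lie? The transition state lies at 18% of the stretch of the path in which the bonds change. The bonds to watch are C10-C3 and O4-C1: at 18% of the stretch of the path in which the bonds change the electronic energy at B3LYP-D3(BJ)/def2-SVP in the gas phase is 10.0 kcal/mol above the complex of the two partners, with O4-C1 at 2.64 Å (bond order 0.03), C10-C3 at 2.09 Å (0.31). At the transition state, C10-C3 is further along than O4-C1.

How high is the saddle point above the complex? The calculation gives a 14.9 kcal/mol barrier in electronic energy above the complex of the two partners at ωB97M-V/def2-TZVP//B3LYP-D3(BJ)/def2-SVP in the gas phase. Beside it stands a 10.0 kcal/mol barrier in electronic energy above the complex of the two partners at B3LYP-D3(BJ)/def2-SVP in the gas phase. The blind forecast of 12.0 kcal/mol for the barrier in electronic energy above the complex of the two partners at B3LYP-D3(BJ)/def2-SVP in the gas phase was 2.0 kcal/mol too high, which counts as a hit. On the position of the saddle point, the blind forecast that the transition state would be early holds: the two forming bonds have made 15% of their change in bond order at the transition state, on average: by that measure (under 40% early, over 60% late) it is early; where it lies on the way, in per cent of the stretch, is another measure.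

Do C10-C3 and O4-C1 change together or one after the other? The blind forecast that C10-C3 would change before O4-C1 along the path holds: along the path O4-C1 lags behind C10-C3. C10-C3 is half changed at 31% of the stretch of the path in which the bonds change; O4-C1 is half changed at 71% of that stretch. The shape of the path is the remaining question: the blind forecast that the path would run in two stages does not hold: the path runs in one stage.

Look again at O4-C1 and C10-C3: at 99% of the stretch of the path in which the bonds change the electronic energy at B3LYP-D3(BJ)/def2-SVP in the gas phase is 45.9 kcal/mol below the complex of the two partners, with O4-C1 at 1.46 Å (bond order 0.97), C10-C3 at 1.47 Å (1.06). At 99% of that stretch the path is not yet at its end: the energy there lies 21.4 kcal/mol above the minimum at the product end of the path. The step has a reaction energy in electronic energy between the minima at the two ends of the path at B3LYP-D3(BJ)/def2-SVP in the gas phase that comes to -67.3 kcal/mol.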